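`C[O:1][C:4]Cl.CC[SiH3:8]`

The carbon C4 of `C[O:1][C:4]Cl` has two neighbours as drawn: a chlorine atom and a methoxy group, attached through O1. The silicon Si8 of `CC[SiH3:8]` carries an ethyl group and three hydrogens, and H8 is one of these. The reaction as drawn is `C[O:1][C:4]Cl.CC[SiH3:8]>>CC[SiH2:8][C@H:4](Cl)[O:1]C`. The step drawn here, read from left to right, is an insertion of a singlet carbene into the Si-H bond of a hydrosilane.

Reading the two sides against each other, C4-Si8 forms, C4-H8 forms and Si8-H8 breaks, all in the same step. C4, with two neighbours on the left, has four on the right: chlorine, the methoxy oxygen O1, the former H8 and the ethylsilyl group. The drawing fixes these changes of connectivity and nothing about energy. How high is the saddle point of this step above the two separated molecules? By how much does that number differ from one level of theory to another?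

The saddle point and the minima on both sides were optimised at B3LYP-D3(BJ)/def2-SVP, and this is the geometry's own level. Two other levels enter as single points on those structures. The discussion here concerns this one saddle point and these three levels, and it offers no ranking among them. The setting, unless another is named: electronic energy, B3LYP-D3(BJ)/def2-SVP, the gas phase, with a barrier measured from the separated molecules.

The shifts come before the barriers themselves. The first single point uses B3LYP/def2-SVP, and set against B3LYP-D3(BJ)/def2-SVP, B3LYP/def2-SVP//B3LYP-D3(BJ)/def2-SVP raises the barrier, counted from the separated molecules, by 5.3 kcal/mol; both barriers are in electronic energy in the gas phase. The second uses PBE0-D3(BJ)/def2-SVP, and set against B3LYP-D3(BJ)/def2-SVP, PBE0-D3(BJ)/def2-SVP//B3LYP-D3(BJ)/def2-SVP lowers the barrier, counted from the separated molecules, by 4.0 kcal/mol; both barriers are in electronic energy in the gas phase.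

Next come the barriers, taken level by level, with the geometry's own level at the head of the list. In the calculation, the barrier in electronic energy above the separated molecules in the gas phase, always with the saddle point and the minima on both sides as optimised at B3LYP-D3(BJ)/def2-SVP, comes to 6.7 kcal/mol at B3LYP-D3(BJ)/def2-SVP, 12.0 kcal/mol at B3LYP/def2-SVP and 2.7 kcal/mol at PBE0-D3(BJ)/def2-SVP.

A separate question concerns the two ends of the step: how much energy lies between the carbene and hydrosilane on the left and the product on the right? The optimisation level yields a reaction energy of -62.9 kcal/mol at B3LYP-D3(BJ)/def2-SVP in the gas phase, in electronic energy, between the separate, relaxed molecules of the two sides. The first single point yields a reaction energy of -57.9 kcal/mol at B3LYP/def2-SVP//B3LYP-D3(BJ)/def2-SVP in the gas phase, in electronic energy, between the separate, relaxed molecules of the two sides. The second single point yields a reaction energy of -67.8 kcal/mol at PBE0-D3(BJ)/def2-SVP//B3LYP-D3(BJ)/def2-SVP in the gas phase, in electronic energy, between the separate, relaxed molecules of the two sides.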